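Look at the reactant `N[N:2]([N:4]=[O:1])[CH2:8][OH:6]` and see what sits where. N2 is the hub: it holds an amino group, the nitroso group through N4, and the methylene carbon C8. C8 in turn holds the hydroxyl oxygen O6, and N4 is doubly bonded to O1. The products are `N[N:2]=[CH2:8]` and `[O:1]=[N:4][OH:6]`. What has to happen to get there? O6-N4 forms. N2-N4 breaks. C8-O6 breaks. C8-N2 rises to a double bond. The atoms O6, C8, N2 and N4 make a ring of four in the transition state, so the hydroxyl group passes from carbon to the nitroso nitrogen while the nitroso group leaves N2.

What would you expect from the drawing alone? A forecaster who saw only the structures reasoned that the lone pair of the hydroxyl oxygen reaching for the nitroso nitrogen would drive the step. It therefore expected the new oxygen-nitrogen contact to tighten ahead of the loosening of the carbon-oxygen bond. The forecaster pictured an addition-like phase and then a fragmentation phase, so the path should run in two stages over one saddle. That saddle was expected to sit midway, since the forecaster thought the ring would be partly closed and the old bonds partly stretched there. On the height, the forecaster argued that a four-membered ring should be costly, but that a good polarity match and a willing leaving partner should keep the cost down.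

Now walk the path with me. Two conventions, each said once: what follows is electronic energy at B3LYP-D3(BJ)/def2-SVP in the gas phase wherever nothing else is named, with each barrier counted from the minimum at the reactant end of the path, and the bond orders are of Wiberg's kind, in the IAO basis.

Where do the three bonds of the ring stand near the start of the stretch? The calculation gives a clear view of the ring there: at 24% of the stretch of the path in which the bonds change the electronic energy at B3LYP-D3(BJ)/def2-SVP in the gas phase is 26.8 kcal/mol above the minimum at the reactant end of the path, with O6-N4 at 2.30 Å (bond order 0.06), N2-N4 at 1.77 Å (0.71), C8-O6 at 1.43 Å (0.94). Keep your eye on the nitroso group and on what holds it to N2. On the sequence of the two bonds at N4, along the path O6-N4 lags behind N2-N4. For the two bonds that break, along the path C8-O6 lags behind N2-N4. On the pair that the forecaster had ranked, the blind forecast that O6-N4 would change before C8-O6 along the path stays open: the calculation does not settle it.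

Does the path show separate phases? On that count, the forecast that the path would run in two stages does not hold: along the path the bonds change in one stage.

Where is the top? According to the calculation, the transition state comes at 65% of the stretch of the path in which the bonds change. As to its character, the blind forecast that the transition state would be central does not hold: judged by how far the bond changes have come, the transition state is late.

How high is it? The calculation gives a 58.7 kcal/mol barrier in electronic energy above the minimum at the reactant end of the path at B3LYP-D3(BJ)/def2-SVP in the gas phase. On the same geometries, the second method gives a 63.3 kcal/mol barrier in electronic energy above the minimum at the reactant end of the path at ωB97M-V/def2-TZVP//B3LYP-D3(BJ)/def2-SVP in the gas phase. For the height, the blind forecast of 32.0 kcal/mol for the barrier in electronic energy above the minimum at the reactant end of the path at B3LYP-D3(BJ)/def2-SVP in the gas phase came out 26.7 kcal/mol too low.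

Finally, look at the same three distances once again, as the calculation gives them: at 100% of the stretch of the path in which the bonds change the electronic energy at B3LYP-D3(BJ)/def2-SVP in the gas phase is 38.2 kcal/mol above the minimum at the reactant end of the path, with O6-N4 at 1.53 Å (bond order 0.91), N2-N4 at 2.46 Å (0.03), C8-O6 at 2.56 Å (0.01).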